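Start with the groups around the reacting atoms, as drawn in `C[C@H:4]1[CH:3]=[C:7](c2cccc([N+](=O)[O-])c2)[CH2:9][C:2]1=[O:5]>>C/[CH:4]=[CH:3]/[C:7](c1cccc([N+](=O)[O-])c1)=[CH2:9].[C-:2]#[O+:5]`. The carbonyl carbon C2 bears O5 and has two ring neighbours, C4 and C9. C4 is a stereocentre carrying a methyl group and one hydrogen; C9 is a methylene with two hydrogens. C3 carries one hydrogen and is doubly bonded to C7, and C7 carries the aryl group, a benzene ring with a nitro group meta to the attachment point.

The step drawn here, read from left to right, is a cheletropic loss of carbon monoxide from a cyclic ketone to a diene.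

Note to self: get the connectivity straight. The reactant is a ketone with five ring atoms, and the ring runs C2, C4, C3, C7, C9 and back to C2. The methyl group therefore sits directly next to the carbonyl carbon on one side. The aryl group sits on C7, directly next to C9 and two bonds from C4.

Two bonds break: C4-C2 and C9-C2. Both are bonds to C2, so C2 and O5 leave as a separate molecule. C2-O5 rises to a triple bond as drawn, with a formal minus charge on C2 and a formal plus charge on O5. In the remaining four-carbon chain, C3-C7 drops to a single bond, while C4-C3 and C7-C9 each rise to a double bond. The products are carbon monoxide `[C-]#[O+]` and the open-chain diene `[CH2:9]=[C:7](/[CH:3]=[CH:4]/C)c1cccc([N+](=O)[O-])c1`. The stereocentre at C4 is gone, the new C4-C3 double bond is drawn trans, and C9 is now a terminal methylene.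

Geometries from B3LYP-D3(BJ)/def2-SVP; on them electronic energies in the gas phase, barriers from the reactant at its lowest located minimum. The barrier of this step: 52.6 kcal/mol at B3LYP-D3(BJ)/def2-SVP; 54.6 kcal/mol at ωB97M-V/def2-TZVP; the move, +2.0 kcal/mol. Among the 378 steps of its class computed alike the median move is +2.5 kcal/mol; between +1.2 kcal/mol and +3.4 kcal/mol lie eight of ten: this step lies inside that span. A next step of this class computed alike: its barrier at B3LYP-D3(BJ)/def2-SVP plus the class's median, give or take 1.3 kcal/mol, is what to expect at ωB97M-V/def2-TZVP: it held in eight of ten or more of these steps. For this step too the sum came within the allowance: 55.1 kcal/mol, 0.5 kcal/mol from its barrier at ωB97M-V/def2-TZVP.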